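People quote a barrier for this azide and this alkyne, but I keep meeting different numbers for it, so which one is the barrier?

Let us take it slowly and begin with the drawing. Here is the step: `N#CC[N:3]=[N+:2]=[N-:8].c1ccc(C[C:5]#[CH:4])nc1>>N#CC[n:3]1[n:2][n:8][cH:4][c:5]1Cc1ccccn1`. On the left stand two molecules. In the azide, N3 is the nitrogen that carries a methylene group, and that methylene bears the cyano group; N2 is the central nitrogen and N8 the terminal one, with nothing else attached. In the alkyne, C4 is the end carbon and holds a hydrogen, while C5 carries a methylene group joined to a pyridine ring, at the ring carbon next to the ring nitrogen. On the right, N3-C5 is a new bond and N8-C4 is a new bond. The product holds a five-membered ring with three nitrogens and two carbons. The cyano group and the pyridine ring appear unchanged.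

The step drawn here, read from left to right, is a 1,3-dipolar cycloaddition of an azide to an alkyne.

The bonds to watch are N3-C5 and N8-C4. Every barrier below belongs to one and the same saddle point on the way to them. Your question therefore becomes three smaller ones. How high does that saddle point stand? Counted from where? And how far does the number move when the energy comes from another method on the same structures?

We need a convention before any number. The setting, unless another is named: electronic energy, ωB97M-V/def2-TZVP//B3LYP-D3(BJ)/def2-SVP, the gas phase, with a barrier measured from the separated molecules. On that footing, the calculation gives a barrier of 15.5 kcal/mol above the separated molecules, in electronic energy at ωB97M-V/def2-TZVP//B3LYP-D3(BJ)/def2-SVP in the gas phase.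

That zero has the two molecules apart from each other. They can also meet and form a complex, which is a minimum at the reactant end of the path, and that minimum is a starting point of its own. The count from there comes to a barrier of 22.2 kcal/mol above the complex of the two partners, in electronic energy at ωB97M-V/def2-TZVP//B3LYP-D3(BJ)/def2-SVP in the gas phase. The level used for the geometries offers the same comparison. Counted from the complex of the two partners the barrier in electronic energy at B3LYP-D3(BJ)/def2-SVP in the gas phase is 9.0 kcal/mol higher than counted from the separated molecules. One caution: in a basis of this size each partner borrows the other's basis functions once the two are close, which lowers the complex and the transition state by a few kcal/mol against the separated molecules (basis-set superposition).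

That covers the starting point. Now hold the structures still and change the method that supplies the energy. On the geometries optimised at B3LYP-D3(BJ)/def2-SVP, the saddle point's and those of the minima on both sides, the barrier in electronic energy above the separated molecules in the gas phase comes to 8.3 kcal/mol at B3LYP-D3(BJ)/def2-SVP, 12.9 kcal/mol at PBE0-D3(BJ)/def2-TZVP, 14.5 kcal/mol at ωB97X-D/6-311+G(d,p), 12.6 kcal/mol at ωB97X-D/def2-SVP and 15.5 kcal/mol at ωB97M-V/def2-TZVP.

Set these against the level of the geometries, one at a time. In turn, in electronic energy in the gas phase, the change from B3LYP-D3(BJ)/def2-SVP to PBE0-D3(BJ)/def2-TZVP//B3LYP-D3(BJ)/def2-SVP raises the barrier, counted from the separated molecules, by 4.6 kcal/mol. Next, in electronic energy in the gas phase, the change from B3LYP-D3(BJ)/def2-SVP to ωB97X-D/def2-SVP//B3LYP-D3(BJ)/def2-SVP raises the barrier, counted from the separated molecules, by 4.3 kcal/mol. Likewise, in electronic energy in the gas phase, the change from B3LYP-D3(BJ)/def2-SVP to ωB97X-D/6-311+G(d,p)//B3LYP-D3(BJ)/def2-SVP raises the barrier, counted from the separated molecules, by 6.2 kcal/mol.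

One question remains: where does the step lead? The path ends with a -69.8 kcal/mol reaction energy between the minima at the two ends of the path, in electronic energy at ωB97M-V/def2-TZVP//B3LYP-D3(BJ)/def2-SVP in the gas phase. The geometry level shows a -69.2 kcal/mol reaction energy between the minima at the two ends of the path, in electronic energy at B3LYP-D3(BJ)/def2-SVP in the gas phase.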